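Which bonds change in `CC(C)/C([C:1](=O)[O-:9])=C(C)/C=C/C=C(C)/C=C/C1=C(CCCC1(C)C)C.c1(ccc(cc1)[CH2:3][Br:6])F>>CC(C)/C(=C(C)/C=C/C=C(/C=C/C1=C(C)CCCC1(C)C)C)[C:1]([O:9][CH2:3]c1ccc(F)cc1)=O.[Br-:6]`, what does the transition state look like, and how high is its barrier?

In the fluorobenzyl bromide, C3 is a methylene carbon: it bears two hydrogens, Br6 and a benzene ring with a fluorine para to it. In the substrate, O9 is the oxygen of a carboxylate that carries the formal negative charge. Its neighbour C1 bears a second oxygen and sits on an alkene carbon that also carries an isopropyl group and belongs to a conjugated chain of double bonds. That chain runs on to a six-membered ring.

The step is a substitution of halide by a carboxylate.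

One bond must form, O9-C3, and one must break, C3-Br6. In the product, C3 carries O9 in place of Br6, and bromine appears as bromide. How long are these bonds at the saddle point? What angle do O9, C3 and Br6 make there? Which partner gives up charge?

The optimised structures give C3-Br6 at 1.98 Å at the reactant end of the path and O9-C3 at 1.46 Å in the path's last minimum. One structure holds both bonds, with O9-C3 of length 2.08 Å and C3-Br6 at 2.44 Å at the saddle point, and that structure has an angle O9-C3-Br6 of 167° at the saddle point.

Next comes the bonding in that structure, where the charges and the Wiberg bond orders were computed with GFN2-xTB. It shows O9-C3 with a bond order of 0.28 at the transition state and C3-Br6 with a bond order of 0.50. On the carboxylate side of O9 there is C1-O9 with a bond order of 1.40.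

And the charge? The substrate has given up charge at the saddle point, and the fluorobenzyl bromide has taken up charge at the saddle point.

How high is the barrier? The neural network potential OrbMol v2 yielded structures and energies. Here barriers start from the two partners' complex, in gas-phase free energy (298 K, 1 atm, Grimme's treatment of low modes), if nothing else is said. For this step the computation finds a barrier of 12.7 kcal/mol. The barrier is that of a single starting conformer. The potential aims to copy ωB97M-V in def2-TZVPD.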